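Notes to self on the hydrogen shift in `C1=C[C@H]2[NH:1][C@H:6]2C1`. Start with what is drawn. The molecule is a five-membered carbon ring holding one double bond, fused to a three-membered ring made of N1, C6 and the second ring-fusion carbon. N1 carries one hydrogen of its own. C6 carries H6 and is bonded to N1, to the other fusion carbon and to a methylene group of the five-membered ring. The double bond starts at the carbon next to the other fusion carbon, so it is not attached to C6. The labelled reaction is `C1=C[C@H]2[NH:1][C@H:6]2C1>>C1=C[C@H]2[NH2+:1][C-:6]2C1`.

Two bonds change. C6-H6 breaks and N1-H6 forms. N1 and C6 are already bonded, so the three reacting atoms make a ring of three at the transition state. The product `C1=C[C@H]2[NH2+:1][C-:6]2C1` is drawn with a positive formal charge on N1 and a negative one on C6.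

What one would expect from the structures alone. The forecaster reasoned that the negative carbon would get no help from the double bond, and that a charge pair without a surrounding medium would be costly. It reasoned that the hydrogen would pass through a tight three-atom arrangement with poor orbital alignment, so the barrier should be very large. The forecaster argued that a product lying well above the reactant should give a late transition state. The forecaster thought that C6-H6 would have to stretch before the lone pair on N1 could take up H6, so C6-H6 should change before N1-H6. The forecaster expected no intermediate, so the path should run in one stage.

Conventions, once: the level is B3LYP-D3(BJ)/def2-SVP in the gas phase and the energies are given in electronic energy, unless something else is named; a barrier is counted from the minimum at the reactant end of the path. Also, the charges are IAO charges and the bond orders are of Wiberg's kind, in the IAO basis.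

Now along the path, from the reactant end. The thing to look at near the start of the stretch is where H6 stands between its two partners and what the energy is there. By the calculation, 5% into the stretch of the path in which the bonds change, the electronic energy at B3LYP-D3(BJ)/def2-SVP in the gas phase stands at 46.5 kcal/mol above the minimum at the reactant end of the path; N1-H6 is 1.63 Å long (bond order 0.07), C6-H6 is 1.12 Å long (0.86).

Next, look near the middle of the stretch, again at both distances to H6 and both bond orders. There, 51% into that stretch the energy stands at 66.2 kcal/mol; N1-H6 is 1.16 Å long (bond order 0.55), C6-H6 is 1.41 Å long (0.35).

Where does the saddle point sit on this stretch? By the calculation, the transition state lies at 47% of the stretch of the path in which the bonds change. On its position: the blind forecast that the transition state would be late does not hold: judged by how far the bond changes have come, the transition state is central.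

How high is the top? The calculation gives a barrier of 66.4 kcal/mol in electronic energy above the minimum at the reactant end of the path at B3LYP-D3(BJ)/def2-SVP in the gas phase. A single-point check on the same geometries gives a barrier of 65.2 kcal/mol in electronic energy above the minimum at the reactant end of the path at ωB97M-V/def2-TZVP//B3LYP-D3(BJ)/def2-SVP in the gas phase. On the height: the blind forecast of 65.0 kcal/mol for the barrier in electronic energy above the minimum at the reactant end of the path at B3LYP-D3(BJ)/def2-SVP in the gas phase came out 1.4 kcal/mol too low, which counts as a hit.

Do the two bonds change one by one? For the bond to nitrogen, N1-H6 is half changed at 44% of the stretch of the path in which the bonds change. For the bond to carbon, C6-H6 is half changed at 43% of that stretch. On the sequence: the blind forecast that C6-H6 would change before N1-H6 along the path stays open: the calculation does not settle it.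

How many stages does the path have? On that point, the forecast that the path would run in one stage holds: the path runs in one stage.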